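A: Take what the forecaster had in front of it: the drawn structures, the bonds that change, the level of theory and the medium. It had no number of the calculation, neither an energy nor a length.
B: Then start with the drawing.
A: The step as drawn is `CCC/[C:4]([CH2:6]CC)=[O+:1]/[O-:7]>>CCC/[C:4](=[CH:6]\CC)[O:1][OH:7]`.
B: Name it.
A: As drawn, from left to right, this step is a 1,4-shift of a hydrogen from the syn alkyl group of a carbonyl oxide to its end oxygen.
B: What can anyone read off those two structures?
A: In the reactant, C4 carries a propyl chain, C6 and a double bond to O1. O1 carries the formal plus charge and is joined to O7, the end oxygen, which carries the formal minus charge. C6 bears an ethyl group, one further hydrogen and H6. The product has no formal charges.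
B: And the bonds that change?
A: H6-C6 breaks and H6-O7 forms. C6-C4 rises to a double bond, and C4-O1 drops to a single bond.
B: What did the forecaster make of that?
A: The forecaster reasoned that the ethyl group on C6 should weaken the bond to H6 and help the new double bond at C6. To the forecaster, the alkyl group on C4 should support that double bond as well. The forecaster judged that O7 should be strongly nucleophilic. The forecaster pictured the step as a proton-like transfer within a conjugated framework.
B: Where did that reasoning lead?
A: The forecaster inferred a barrier from these features, as one figure in free energy. It expected a central transition state. The forecaster expected H6-C6 to be slightly the shorter of the two bonds to H6 and H6-O7 slightly the longer.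
B: Then take the energy. How high is the barrier in the calculation?
A: What follows is free energy (harmonic, 1 M) at ωB97M-V/def2-TZVP on geometries from B3LYP-D3(BJ)/def2-SVP in the gas phase wherever nothing else is named, with each barrier counted from the reactant at its lowest located minimum. The climb comes out as a 13.1 kcal/mol barrier in free energy (harmonic, 1 M) above the reactant at its lowest located minimum at ωB97M-V/def2-TZVP//B3LYP-D3(BJ)/def2-SVP in the gas phase. The blind forecast of 17.0 kcal/mol for the barrier in free energy (harmonic, 1 M) above the reactant at its lowest located minimum at ωB97M-V/def2-TZVP//B3LYP-D3(BJ)/def2-SVP in the gas phase lies 3.9 kcal/mol over the calculated value.
B: And the balance between the two sides of the step?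
A: The overall figure for the step is a -17.8 kcal/mol reaction energy in free energy (harmonic, 1 M) between the separate, relaxed molecules of the two sides at ωB97M-V/def2-TZVP//B3LYP-D3(BJ)/def2-SVP in the gas phase.
B: Now the geometry. Start with the bond that is lost.
A: The calculated path starts with H6-C6 at 1.11 Å at the reactant end of the path. Then comes H6-C6 at 1.35 Å at the transition state. The forecast of 1.30 Å for H6-C6 is 0.05 Å shorter than the calculated value and counts as a hit.
B: And the new bond?
A: The path finishes on H6-O7 at 0.97 Å at the product end of the path. Further back along the path stands H6-O7 at 1.36 Å at the transition state. The forecast of 1.32 Å for H6-O7 is 0.04 Å shorter than the calculated value and counts as a hit.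
B: Do the heavy atoms take part at that point?
A: The bond orders are of Wiberg's kind, in the IAO basis and the charges are IAO charges, at B3LYP-D3(BJ)/def2-SVP. Around the moving hydrogen, the calculation has C6-C4 with a bond order of 1.32 at the transition state and C4-O1 with a bond order of 1.31.
B: How do the charges look on the three atoms of the transfer?
A: The calculation places a charge of 0.17 e on H6 at the reactant end of the path and then a charge of 0.24 e on H6 at the transition state. For the carbon that gives up the hydrogen, the pair is a charge of -0.27 e on C6 at the reactant end of the path and a charge of -0.34 e on C6 at the transition state. For the oxygen that receives it, the pair is a charge of -0.47 e on O7 at the reactant end of the path and a charge of -0.40 e on O7 at the transition state.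
B: And the two bonds to H6 themselves?
A: The moving hydrogen sits between H6-C6 with a bond order of 0.50 and H6-O7 with a bond order of 0.37. H6-C6 has covered 45% of the way to its product bond order, and H6-O7 has covered 41% of the way to its product bond order. At the transition state, H6-C6 and H6-O7 are about equally far along.
B: Does the path pause anywhere?
A: The path runs in one stage.
B: And where on that path does the saddle point stand?
A: On average the two forming and breaking bonds stand at 43% of their change in bond order at the transition state. The blind forecast that the transition state would be central holds: the saddle point is central.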